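In `C=CC[N+:1](=[CH2:9])[O-:4].FC(F)(F)C(F)(F)[CH:6]=[CH2:5]>>C=CC[N:1]1[CH2:9][C@@H:6](C(F)(F)C(F)(F)F)[CH2:5][O:4]1`, an allyl group sits on N1, next to the reacting atoms C9 and O4, and a pentafluoroethyl group sits on C6. As drawn, from left to right, this step is a 1,3-dipolar cycloaddition of a nitrone to an alkene. The nitrone carries three of the reacting atoms in a row. C9, a methylene end with two hydrogens, is double-bonded to N1; N1 bears the formal positive charge and is singly bonded to O4, which bears the formal negative charge. The allyl group is attached to N1 through its own methylene carbon, and its terminal carbon-carbon double bond takes no part in the bond changes as drawn. The alkene has one substituent: C6 holds one hydrogen and the pentafluoroethyl group, and C5 is a methylene end with two hydrogens. All five fluorine atoms stand on the two carbons of that group. Two bonds form: C9-C6 joins the methylene end of the nitrone to the substituted alkene carbon, and O4-C5 joins the oxygen to the methylene end of the alkene. C9-N1 drops to a single bond, and C6-C5 drops to a single bond. N1-O4 is drawn as a single bond on both sides of the arrow. The new ring of the product has five members, N1, C9, C6, C5 and O4, and neither N1 nor O4 carries a formal charge in it; N1 bears the allyl group, and C6 is a stereocentre bearing the pentafluoroethyl group and one hydrogen. Gas phase, electronic energies, barriers from the complex of the two partners; the geometries come from B3LYP-D3(BJ)/def2-SVP. The two molecules first bind to a complex that lies 8.2 kcal/mol below them at B3LYP-D3(BJ)/def2-SVP; from the separated molecules the saddle point stands at 1.8 kcal/mol: the barriers here count from the complex, where the climb starts. The depth of the complex is no sharp number here: in a double-zeta basis close partners borrow each other's basis functions, and that lowers both the complex and the transition state by a few kcal/mol against the separated molecules. The barrier of this step: 10.0 kcal/mol at B3LYP-D3(BJ)/def2-SVP; 13.1 kcal/mol at ωB97M-V/def2-TZVP; the move, +3.1 kcal/mol. Its class, 386 steps computed alike, has a median of +2.8 kcal/mol for that change, with eight of ten from +1.4 kcal/mol to +4.1 kcal/mol: this step lies inside that span. In eight of ten or more of these steps the class's median, added to the barrier at B3LYP-D3(BJ)/def2-SVP, gave the barrier at ωB97M-V/def2-TZVP to within 1.4 kcal/mol: on a next step of the class computed alike allow for that much. For this step the sum is 12.8 kcal/mol and the barrier at ωB97M-V/def2-TZVP 13.1 kcal/mol: 0.3 kcal/mol apart, within the allowance; with nothing added the two barriers lie 3.1 kcal/mol apart; this step is one of the 386 steps counted.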